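`CC[C:7]1=[CH:5][O:6][C:9]1(C)C>>CC[C:7]([CH:5]=[O:6])=[C:9](C)C`

`COC(=O)c1ccc([C:7]2=[CH:5][O:6][C:9]2(C)C)cc1>>COC(=O)c1ccc([C:7]([CH:5]=[O:6])=[C:9](C)C)cc1`

The pair shown is made of two reactions of a single class: from left to right as drawn, a four-electron ring opening of a 2H-oxete each time.

The ethyl member and the 4-(methoxycarbonyl)phenyl member share one reacting core. Each left-hand side holds a four-membered ring with one oxygen atom and one carbon-carbon double bond. In that ring, O6 links C5 to C9, C5 carries a hydrogen atom and is double-bonded to C7, and C7 is singly bonded to C9, which bears two methyl groups. Each right-hand side holds an open-chain aldehyde, with C5 as its carbonyl carbon. The bond changes are the same in both members. O6-C9 breaks, and the right-hand side has no oxete ring. O6-C5 rises to a double bond, the carbonyl bond of the aldehyde. C7-C9 rises to a double bond. C5-C7 drops to a single bond. The two members differ in the group on C7. In the ethyl member, C7 carries an ethyl group, joined through its methylene carbon. In the 4-(methoxycarbonyl)phenyl member, C7 carries a benzene ring, joined directly, with a methyl ester at the para position of that ring. The changed group sits on C7 on both sides of each reaction, and C7 is an atom whose bonds change, as the end of both C5-C7 and C7-C9.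

The level B3LYP-D3(BJ)/def2-SVP and the gas phase are common to the four reaction energies; the structures of reactants and products were optimised once, at B3LYP-D3(BJ)/def2-SVP, and their harmonic frequencies come from that level too; for both members the reaction energy is taken between the reactant and the product, each at its lowest located minimum, right-hand side less left-hand side; two reaction energies within 1.0 kcal/mol of each other are too close to call; otherwise the more negative one is named as the lower; free energy is meant at 298.15 K, with each molecule as an ideal gas at 1 atm. The ethyl member's reaction energy in electronic energy amounts to -23.0 kcal/mol, the 4-(methoxycarbonyl)phenyl member's to -18.2 kcal/mol, so that the ethyl member lies 4.8 kcal/mol lower. The reaction energies in free energy are -24.5 kcal/mol (the ethyl member) and -19.9 kcal/mol (the 4-(methoxycarbonyl)phenyl member); the difference comes to 4.6 kcal/mol, and the lower value belongs to the ethyl member. The difference, the 4-(methoxycarbonyl)phenyl member's reaction energy less the ethyl member's, is what a formal exchange would cost or give: the 4-(methoxycarbonyl)phenyl member's reaction forwards together with the ethyl member's backwards. The step from electronic energy to free energy changes the reaction energy of the ethyl member by -1.5 kcal/mol and that of the 4-(methoxycarbonyl)phenyl member by -1.7 kcal/mol: the difference goes from +4.8 kcal/mol to +4.6 kcal/mol, a change of 0.2 kcal/mol. From 264 reactions of this class 368 pairs were formed and counted: one reaction energy shifts by 1.4 kcal/mol and a pair's difference by 0.4 kcal/mol (median sizes); in eight pairs out of ten the difference changes by 0.7 kcal/mol at most; a lower member can be named in electronic energy in 303 pairs: in free energy the same member is lower in 290, the other in none, and the call is too close in 13; this pair is part of that count. For one more pair from the class, the difference in electronic energy is kept as the estimate in free energy, with 0.7 kcal/mol either way covering eight cases out of ten; in 290 of the 303 ranked pairs the lower member stays the same; single reaction energies are shifted at least twice as much, 1.4 kcal/mol against 0.4 kcal/mol in the median; what is measured is the change of the kind of energy, not the error of the harmonic treatment. In this pair the difference changes by 0.2 kcal/mol, within the rule's 0.7 kcal/mol; the ranking is the same both times: the ethyl member lies lower in electronic energy and in free energy.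

How often such an estimate holds was counted on some computed cases of the class; for further cases it may hold less often.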